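You ask: how high is the barrier of this step, and what exactly does that number mean?

Start with the groups in the drawing: `C/[N:3]=[N+:5](\C)[N-:9]c1cccc(Cl)c1.C[C:6]#[CH:4]>>C[N:3]1[N:5](C)[N:9](c2cccc(Cl)c2)[C:6](C)=[CH:4]1`. N3 and N5 each carry a methyl group, and N9 carries an aryl ring with a chlorine in the meta position. On the other partner, C6 bears a methyl group and C4 a hydrogen. Two bonds form in the step, N3-C4 and N9-C6. The product is a five-membered ring of three nitrogens and two carbons. The step drawn here, read from left to right, is a 1,3-dipolar cycloaddition of an azimine to an alkyne.

The forecaster reasoned that the methyl and aryl groups would raise the highest occupied orbital of the nitrogen chain. That chain should donate into the empty orbital of the alkyne. The forecaster judged that plain propyne would do little to push the barrier down. It thought the open chain would be poorly stabilised and therefore reactive. The meta chlorine should temper the nucleophilicity of N9 slightly. From these effects the forecaster inferred a figure for the barrier.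

The forecaster expected a strongly negative reaction energy. It reasoned that two new sigma bonds would replace one pi bond of the alkyne and the weak pi system of the chain. It also reasoned that the chain would lose its charge separation. Lone-pair repulsion along the three adjacent nitrogens should pull that back a little.

Now for the numbers: the level is ωB97M-V/def2-TZVP//B3LYP-D3(BJ)/def2-SVP in the gas phase and the energies are given in electronic energy, unless something else is named; a barrier is counted from the separated molecules. On that footing the calculation gives a 16.2 kcal/mol barrier in electronic energy above the separated molecules at ωB97M-V/def2-TZVP//B3LYP-D3(BJ)/def2-SVP in the gas phase. The blind forecast of 17.0 kcal/mol for the barrier in electronic energy above the separated molecules at ωB97M-V/def2-TZVP//B3LYP-D3(BJ)/def2-SVP in the gas phase was 0.8 kcal/mol too high, which counts as a hit.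

That is only the first of the numbers for this saddle point. Zero-point energy brings a 17.4 kcal/mol barrier in electronic energy with zero-point energy above the separated molecules at ωB97M-V/def2-TZVP//B3LYP-D3(BJ)/def2-SVP in the gas phase. Enthalpy gives a 16.8 kcal/mol barrier in enthalpy above the separated molecules at ωB97M-V/def2-TZVP//B3LYP-D3(BJ)/def2-SVP in the gas phase. The harmonic free energy comes out as a 28.8 kcal/mol barrier in free energy (harmonic, 1 atm) above the separated molecules at ωB97M-V/def2-TZVP//B3LYP-D3(BJ)/def2-SVP in the gas phase. Treating the low modes differently gives a 29.4 kcal/mol barrier in free energy (low modes after Grimme, 1 atm) above the separated molecules at ωB97M-V/def2-TZVP//B3LYP-D3(BJ)/def2-SVP in the gas phase.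

The standard state says at which pressure or concentration each molecule is counted, and for dissolved molecules it is a fixed concentration. Changing to that state gives a 26.9 kcal/mol barrier in free energy (harmonic, 1 M) above the separated molecules at ωB97M-V/def2-TZVP//B3LYP-D3(BJ)/def2-SVP in the gas phase. With the Grimme treatment it gives a 27.5 kcal/mol barrier in free energy (low modes after Grimme, 1 M) above the separated molecules at ωB97M-V/def2-TZVP//B3LYP-D3(BJ)/def2-SVP in the gas phase.

Next, hold the geometries fixed and vary the method. With the saddle point and the minima on both sides kept as optimised at B3LYP-D3(BJ)/def2-SVP, the barrier in electronic energy above the separated molecules in the gas phase comes to 11.5 kcal/mol at B3LYP-D3(BJ)/def2-SVP, 17.1 kcal/mol at M06-2X/def2-TZVP, 16.1 kcal/mol at ωB97X-D/6-311+G(d,p) and 16.2 kcal/mol at ωB97M-V/def2-TZVP. Going from B3LYP-D3(BJ)/def2-SVP to M06-2X/def2-TZVP//B3LYP-D3(BJ)/def2-SVP, in electronic energy in the gas phase, raises the barrier, counted from the separated molecules, by 5.6 kcal/mol. Going from B3LYP-D3(BJ)/def2-SVP to ωB97X-D/6-311+G(d,p)//B3LYP-D3(BJ)/def2-SVP, in electronic energy in the gas phase, raises the barrier, counted from the separated molecules, by 4.7 kcal/mol.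

Where does the step lead? The path ends with a reaction energy in electronic energy between the minima at the two ends of the path at ωB97M-V/def2-TZVP//B3LYP-D3(BJ)/def2-SVP in the gas phase that comes to -49.2 kcal/mol. The geometry's own method has a reaction energy in electronic energy between the minima at the two ends of the path at B3LYP-D3(BJ)/def2-SVP in the gas phase that comes to -47.2 kcal/mol. The last figure is a reaction energy in electronic energy between the separate, relaxed molecules of the two sides at ωB97M-V/def2-TZVP//B3LYP-D3(BJ)/def2-SVP in the gas phase that comes to -63.8 kcal/mol. The blind forecast of -55.0 kcal/mol for the reaction energy in electronic energy between the separate, relaxed molecules of the two sides at ωB97M-V/def2-TZVP//B3LYP-D3(BJ)/def2-SVP in the gas phase was 8.8 kcal/mol too high.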